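Question: for the loss of water from `Fc1c(F)c(F)c(/[C:4]([CH3:2])=[N:9]\[OH2+:1])c(F)c1F`, giving `Fc1c(F)c(F)c([C:4]#[N+:9][CH3:2])c(F)c1F` and `[OH2:1]`, follow the changing bonds along the computed path and state where the transition state lies, in what sequence the bonds change and how high the barrier is.

Answer. Begin at the reactant end, with every bond as drawn. C4 carries three substituents: the pentafluorophenyl ring, the methyl carbon C2 and, through a double bond, the nitrogen N9. N9 in turn holds O1, which bears two hydrogens and the positive formal charge, so a complete water molecule is already attached to nitrogen. In the products this water is free, the methyl group stands on nitrogen, and C4 is left with only the ring and N9 as neighbours. The positive formal charge has moved from O1 to N9.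

Reading the two drawings against each other gives the list of changes. N9-O1 breaks. C2-C4 breaks. C2-N9 forms. C4-N9 is drawn as a double bond in the reactant and as a triple bond in the product. The methyl group thus moves from carbon to the neighbouring nitrogen while water departs from that same nitrogen.

Three things are open. Does water leave while the methyl group is moving, or are these separate events? Where on the path does the energy reach its top? How high is that top?

Two conventions come ahead of the numbers. For the energies, the level is B3LYP-D3(BJ)/def2-SVP in the gas phase and the energies are given in electronic energy, unless something else is named; a barrier is counted from the minimum at the reactant end of the path. For the bonds, bond orders are Wiberg bond orders in the IAO basis.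

On the shape of the path, the path runs in one stage. On the sequence of water loss and methyl arrival, along the path C2-N9 lags behind N9-O1. The same question for the carbon-carbon bond has this answer: along the path C2-C4 lags behind N9-O1.

Now to the top of the path, where the transition state lies at 51% of the stretch of the path in which the bonds change. What to look at there is the methyl carbon between its old partner C4 and its new partner N9, and the distance of the water oxygen from nitrogen: at 51% of the stretch of the path in which the bonds change the electronic energy at B3LYP-D3(BJ)/def2-SVP in the gas phase is 16.8 kcal/mol above the minimum at the reactant end of the path, with C2-N9 at 1.89 Å (bond order 0.43), C2-C4 at 1.76 Å (0.53), N9-O1 at 2.46 Å (0.07).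

The height of this point is the barrier of the step. The path's own level yields a barrier of 16.8 kcal/mol in electronic energy above the minimum at the reactant end of the path at B3LYP-D3(BJ)/def2-SVP in the gas phase. A single-point energy on the same geometries yields a barrier of 10.5 kcal/mol in electronic energy above the minimum at the reactant end of the path at ωB97M-V/def2-TZVP//B3LYP-D3(BJ)/def2-SVP in the gas phase.

Beyond the top, what remains to be followed is the methyl carbon settling on nitrogen, its distance from C4, and the position of the water molecule relative to the cation. Close to the product end of the stretch, at 98% of the stretch of the path in which the bonds change the electronic energy at B3LYP-D3(BJ)/def2-SVP in the gas phase is 12.6 kcal/mol below the minimum at the reactant end of the path, with C2-N9 at 1.50 Å (bond order 0.89), C2-C4 at 2.27 Å (0.04), N9-O1 at 2.88 Å (0.03).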